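How far does the computed barrier of this step shift, and what should I take from it: `O=C1CC[N+:2](=[CH2:9])[N-:1]1.COB(OC)[C:8]#[CH:3]>>COB(OC)[C:8]1=[CH:3][N:1]2C(=O)CC[N:2]2[CH2:9]1`?

As drawn, from left to right, this step is a 1,3-dipolar cycloaddition of an azomethine imine to an alkyne.

Let us begin at the reacting atoms and take them one at a time. C9 is a methylene end, doubly bonded to N2, and N2 carries the positive formal charge. N1 stands next to N2, carries the negative formal charge and is also bonded to a carbonyl carbon. N1 and N2 both belong to a five-membered ring, which runs from N1 through that carbonyl carbon and two methylene carbons back to N2. In the alkyne, C8 bears the dimethoxyboryl group, while C3 is the terminal carbon with one hydrogen. Two bonds form: C9-C8 and N1-C3. C9-N2 drops to a single bond, and the triple bond C8-C3 drops to a double bond. The product has a new five-membered ring made of C8, C3, N1, N2 and C9, and this ring shares N1 and N2 with the ring already present. The product carries neither formal charge.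

The barriers told here are electronic energies, all at B3LYP-D3(BJ)/def2-SVP; a barrier is counted from the separated molecules; a solvent model enters by single points alone, on the geometries optimised in the gas phase.

From a conductor-like polarizable continuum model of acetonitrile to the SMD (solvation model based on density) continuum model of acetonitrile this step's barrier goes from 9.1 kcal/mol to 7.7 kcal/mol: the change of model shifts the barrier by -1.4 kcal/mol.

With 207 steps of this class counted, this change of model moves the barrier by -0.7 kcal/mol in the median; -1.3 kcal/mol to -0.3 kcal/mol covers eight of ten steps; this step, itself counted, lies below that span.

Where a further step of this class comes in, the estimate of the barrier in the SMD model of acetonitrile is the value in the conductor-like model of acetonitrile less 0.7 kcal/mol, plus or minus 0.6 kcal/mol, the farthest that the span runs from its median; what the margin covers is the shift's spread among the counted steps, not a model's error; at 0.6 kcal/mol the margin is over half of the median's 0.7 kcal/mol: the rule says which way the barrier shifts rather than how far.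

Worked through for this step, 9.1 kcal/mol less 0.7 kcal/mol equals 8.4 kcal/mol; the barrier computed in the SMD model of acetonitrile is 7.7 kcal/mol, so that 0.7 kcal/mol lies between the two, outside the margin; without the 0.7 kcal/mol of the rule the gap is 1.4 kcal/mol.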